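`CO[Si](OC)(OC)[C:4](=[CH2:8])[CH2:1][Se@@:2](C)=[O:6]`

What does changing the group on C4 from trimethoxysilyl to tert-butoxy do to the barrier of this shift?

Begin with the drawing: `CO[Si](OC)(OC)[C:4](=[CH2:8])[CH2:1][Se@@:2](C)=[O:6]>>CO[Si](OC)(OC)[C:4]([CH2:8][O:6][Se:2]C)=[CH2:1]`. The trimethoxysilyl group sits on C4 in that molecule, and in `[CH2:8]=[C:4]([CH2:1][Se@@:2](C)=[O:6])OC(C)(C)C` a tert-butoxy group sits in the same place. C4 is joined to C1 and to C8, the two carbons at which the drawn sigma bonds change. The group therefore stands next to both of them, on an atom that neither gains nor loses a neighbour. Along the path, O6 closes onto C8 as a new bond, C8-O6, and C1-Se2 breaks. C4-C8 and Se2-O6 drop to single bonds and C4-C1 rises to a double bond. At the transition state the reacting atoms form a ring of five atoms.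

From these structures the forecaster reasoned that C4 sat at a node of the migrating pi system. It expected neither group to act strongly on charge at C1 and C8. The forecaster argued that the tert-butoxy lone pair would push electron density toward C8 and, probably mistakenly, that this would ready that alkene end for O6, which is itself nucleophilic and better matched to an electron-poor carbon. It thought the trimethoxysilyl group would leave the alkene unpolarized toward C8 and would be a slight burden in the compact ring. The forecaster concluded that the tert-butoxy member should reach its transition state a little more easily than the trimethoxysilyl member.

Unless something else is named, an energy here is an electronic energy at ωB97M-V/def2-TZVP on geometries from B3LYP-D3(BJ)/def2-SVP in the gas phase, and a barrier is counted from the reactant at its lowest located minimum. On the direction of the effect, the blind forecast that the tert-butoxy member would have the lower barrier does not hold: the barrier in electronic energy above the reactant at its lowest located minimum at ωB97M-V/def2-TZVP//B3LYP-D3(BJ)/def2-SVP in the gas phase for the tert-butoxy member, 23.6 kcal/mol, is higher than that for the trimethoxysilyl member, 17.0 kcal/mol. The blind forecast of 2.0 kcal/mol for the gap by which the tert-butoxy member would lie below the other, both barriers taken in electronic energy above the reactant at its lowest located minimum at ωB97M-V/def2-TZVP//B3LYP-D3(BJ)/def2-SVP in the gas phase, came out 8.6 kcal/mol too large. In the calculation, the barrier in electronic energy above the reactant at its lowest located minimum at ωB97M-V/def2-TZVP//B3LYP-D3(BJ)/def2-SVP in the gas phase of the trimethoxysilyl member lies 6.6 kcal/mol below that of the tert-butoxy member. Beside that stands a second comparison: the barrier in electronic energy above the reactant at its lowest located minimum at B3LYP-D3(BJ)/def2-SVP in the gas phase for the tert-butoxy member, 13.4 kcal/mol, is higher than that for the trimethoxysilyl member, 11.3 kcal/mol.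

Now look at the two transition states. Charges are IAO charges and bond orders are Wiberg bond orders in the IAO basis, at B3LYP-D3(BJ)/def2-SVP. Start with the new bond at C8, the carbon next to C4. C8-O6 at the transition state of the trimethoxysilyl member, 2.07 Å, is shorter than that bond at the transition state of the tert-butoxy member, 2.16 Å. The breaking bond at C1, also next to C4, comes next. C1-Se2 at the transition state of the trimethoxysilyl member, 2.47 Å, is shorter than that bond at the transition state of the tert-butoxy member, 2.56 Å. As for the progress along the path, the transition state is central in both members, and at the transition state of the tert-butoxy member, C8-O6 is less advanced than C1-Se2.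

On the carbon ends of the allyl unit, the charge on C8 at the transition state of the tert-butoxy member, -0.21 e, is more negative than that at the transition state of the trimethoxysilyl member, -0.14 e, and the charge on C1 at the transition state of the tert-butoxy member, -0.32 e, is more negative than that at the transition state of the trimethoxysilyl member, -0.26 e. At Se2, the charge on Se2 at the transition state of the trimethoxysilyl member, 0.76 e, is more positive than that at the transition state of the tert-butoxy member, 0.73 e, and at O6, the charge on O6 at the transition state of the tert-butoxy member, -0.72 e, and that at the transition state of the trimethoxysilyl member, -0.71 e, are about the same.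

The step ends in `C=C(CO[Se]C)[Si](OC)(OC)OC` for one group and `C=C(CO[Se]C)OC(C)(C)C` for the other, and the reaction energy in electronic energy between the reactant and the product, each at its lowest located minimum at ωB97M-V/def2-TZVP//B3LYP-D3(BJ)/def2-SVP in the gas phase for the tert-butoxy member, -12.8 kcal/mol, and that for the trimethoxysilyl member, -12.7 kcal/mol, are about the same.

Does the C1-Se2 distance at the transition state go along with the barrier in this pair?

In this pair the lower barrier in electronic energy above the reactant at its lowest located minimum at ωB97M-V/def2-TZVP//B3LYP-D3(BJ)/def2-SVP in the gas phase goes with the shorter C1-Se2 distance at the transition state.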